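The question: which bonds change in `Cl[C:1]([CH:2]=[C:5]=[O:4])=[O:9].CCC[CH:8]=[O:10]>>CCC[C@@H:8]1[O:9][C:1](Cl)=[CH:2][C:5](=[O:4])[O:10]1`, how high is the barrier, and what does the transition state look like?

The forecaster reasoned from the structures that the two closures would run out of step. It reasoned that the ketene carbon C5 should be strongly electrophilic and, mistakenly, that the chloroformyl group should pull electron density toward that end, when in fact this group pulls density away from C5. The forecaster concluded that O10 should reach for C5 well ahead of the other closure. It argued that O9 would be a weak nucleophile and that O9-C8 would trail behind. One would expect a markedly asynchronous saddle point from this reasoning. One would expect C5-O10 to be fairly short there and O9-C8 to be long. The forecaster judged that a strongly exothermic closure and an electrophilic ketene would ease the climb. The forecaster concluded that the transition state should be early, since one bond would be only partly formed and the products would lie far downhill.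

Now the structures as drawn. The step drawn here, read from left to right, is a [4+2] cycloaddition of an alpha-oxoketene with a carbonyl compound to a 1,3-dioxin-4-one. Partner A is `[O:4]=[C:5]=[CH:2][C:1](=[O:9])Cl`, which bears C1, C2, O4, C5 and O9, and partner B is `CCC[CH:8]=[O:10]`, which bears C8 and O10. Two bonds form, O9-C8 and C5-O10. C1-C2 rises to a double bond, while O9-C1, C2-C5 and C8-O10 each drop to a single bond. The product is a six-membered ring of O9, C1, C2, C5, O10 and C8, with the chlorine on C1 and the propyl chain on C8. O4 stays on C5 as a carbonyl oxygen, and C2 keeps its hydrogen.

Next come the energies. Energies are given in electronic energy at ωB97X-D/def2-SVP//B3LYP-D3(BJ)/def2-SVP in the gas phase, unless something else is named, and a barrier is counted from the separated molecules. Across the two sides of the step, the calculation gives a reaction energy in electronic energy between the separate, relaxed molecules of the two sides at ωB97X-D/def2-SVP//B3LYP-D3(BJ)/def2-SVP in the gas phase that comes to -25.1 kcal/mol. How high is the climb? On the geometries optimised at B3LYP-D3(BJ)/def2-SVP, the saddle point's and those of the minima on both sides, the barrier in electronic energy above the separated molecules in the gas phase comes to 3.5 kcal/mol at B3LYP/6-31G(d), 4.5 kcal/mol at ωB97X-D/6-311+G(d,p), 5.4 kcal/mol at ωB97X-D/def2-TZVP and 2.0 kcal/mol at ωB97X-D/def2-SVP. The blind forecast of 12.0 kcal/mol for the barrier in electronic energy above the separated molecules at ωB97X-D/def2-SVP//B3LYP-D3(BJ)/def2-SVP in the gas phase came out 10.0 kcal/mol too high.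

What goes into that climb? Each molecule must be deformed to its shape at the saddle point, and the electronic distortion energy of partner B at B3LYP-D3(BJ)/def2-SVP in the gas phase, 3.5 kcal/mol, is smaller than that of partner A, 18.9 kcal/mol. The contact between the two brings an electronic interaction energy of -22.9 kcal/mol between the two distorted partners at the transition state at B3LYP-D3(BJ)/def2-SVP in the gas phase. On the orbital side, the gap from the HOMO of partner B to the LUMO of partner A at B3LYP-D3(BJ)/def2-SVP, 4.5 eV, is smaller than the gap from the HOMO of partner A to the LUMO of partner B at B3LYP-D3(BJ)/def2-SVP, 7.2 eV.

Now the bond to the ketene carbon. The optimised saddle point has C5-O10 measuring 1.84 Å at the transition state. The forecast of 1.75 Å for C5-O10 came out 0.09 Å too short, which counts as a hit. At the other closure the structure shows O9-C8 measuring 2.23 Å. The forecast of 2.35 Å for O9-C8 came out 0.12 Å too long, which counts as a hit. For comparison, the ring of the product has O9-C8 measuring 1.44 Å at the product end of the path and C5-O10 measuring 1.39 Å.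

The bond orders are of Wiberg's kind, in the IAO basis and the charges are IAO charges, at B3LYP-D3(BJ)/def2-SVP. How far have the bonds come at the saddle point? The two new bonds carry a C5-O10 bond order of 0.39 at the transition state and an O9-C8 bond order of 0.14. Within the chain of partner A, the calculation has a C1-C2 bond order of 1.25, a C2-C5 bond order of 1.39 and an O9-C1 bond order of 1.67. Charge moves between the molecules as well: partner A has taken up 0.21 e of charge at the transition state, and partner B has given up 0.21 e of charge at the transition state. Bond by bond, C5-O10 stands at 39% of its change in bond order at the transition state, and O9-C8 stands at 15% of its change in bond order. The two forming bonds have made 27% of their change in bond order on average. The blind forecast that the transition state would be early holds: the saddle point is early.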